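Four bonds are at stake in `CO[C:7]1=[CH:3][C:4](=O)[C@H:6]1C(C)C>>CO/[C:7]([CH:3]=[C:4]=O)=[CH:6]\C(C)C`: C4-C6, C4-C3, C7-C6 and C3-C7. C4-C6 breaks. C4-C3 rises to a double bond, C7-C6 rises to a double bond, and C3-C7 drops to a single bond. The step joins no pair of atoms that was unconnected in the reactant, so a single cleavage carries the whole change in connectivity.

The reactant is a four-membered ring of carbon atoms, a cyclobutenone. C4 is the carbonyl carbon. C6, its neighbour in the ring, is a saturated carbon bearing a hydrogen and the isopropyl group, and it is the stereocentre of the reactant. C7 bears the methoxy group and shares the ring double bond with C3, which bears a hydrogen. When C4-C6 breaks, the ring opens into a chain running C6, C7, C3, C4, with the oxygen at the C4 end. Each end of that chain is then short of one bond, and the double bond in the middle of the chain makes up for both: the bond lines rearrange so that each end carries a double bond to its neighbour, and the link between C3 and C7 is left single. Counting the lines between these four carbons gives five in the reactant and five in the product.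

In the product, C4 carries two double bonds, one to oxygen and one to C3, which makes up the ketene unit. C7 keeps the methoxy group, and C6 keeps its hydrogen and the isopropyl group but is a stereocentre no longer. As drawn, the methoxy oxygen and the isopropyl group stand on the same side of the double bond between C7 and C6, with the ketene arm on the opposite side. One saddle point links the two minima. How high does it stand?

Energies are electronic, at B3LYP-D3(BJ)/def2-SVP; the barrier is counted from the minimum at the reactant end of the path; each number in a solvent rests on single points at the gas-phase geometries and is set against the gas phase; 0.5 kcal/mol or less counts as about the same. For the opening of the ring, the calculation finds a barrier of 24.8 kcal/mol in the gas phase. The conductor-like model raises the barrier by 2.1 kcal/mol in acetonitrile and raises it by 1.1 kcal/mol in toluene. SMD raises the barrier by 2.2 kcal/mol in acetonitrile and raises it by 1.4 kcal/mol in toluene. The conductor-like model and SMD lie within 0.5 kcal/mol of each other in the barrier, for each solvent. Charges are IAO charges. The labelled atoms are the ring carbons C3, C4, C6 and C7 of the reactant as drawn, and at them C4-C6 breaks, C4-C3 and C7-C6 rise to double bonds, and C3-C7 drops to a single bond. At the transition state the labelled atoms bear 0.17 e more charge, signs aside, than at the reactant end of the path. In every 100 steps computed alike whose labelled atoms bear over 0.10 e more charge, signs aside, at the transition state, acetonitrile in the conductor-like model lowers the barrier in 64, raises it in 15 and leaves it about the same in 21: this step belongs to the 15 with the higher barrier; in SMD acetonitrile raises this step's barrier.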